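Question: for the fragmentation `C#[C:8]/[C:1](C)=[CH:5]\[CH:4](O)[OH:7]>>O[CH:4]=[O:7].C[C:1]#[CH:5].C#[CH:8]`, how high is the barrier at the level of the geometry, and what do the other levels give on the same set of optimised structures?

Answer. The reactant `C#[C:8]/[C:1](C)=[CH:5]\[CH:4](O)[OH:7]` is read from its drawn structure. C1 carries a methyl group and the ethynyl group that begins at C8, and it is joined by a double bond to C5. C5 bears one hydrogen and is bonded to C4. C4 holds two hydroxyl groups; one of them is O7 with its hydrogen H7. The products are `[O:7]=[CH:4]O`, `[CH:5]#[C:1]C` and `C#[CH:8]`, so the chain is taken apart at two carbon-carbon bonds while a hydrogen changes its place. O7-H7 breaks and C8-H7 forms, which hands the hydroxyl hydrogen to the alkyne carbon. C4-C5 breaks and C1-C8 breaks. C4-O7 rises to a double bond, which gives the acid. C1-C5 goes from a double bond to a triple bond as drawn, which gives the methyl-substituted alkyne. At the saddle point the reacting atoms C1, C5, C4, O7, H7 and C8 form a ring of six atoms.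

The saddle point and the minima on both sides of it were optimised at B3LYP-D3(BJ)/def2-SVP in the gas phase; each further level is a single point on those structures. Three things are open. How high is the barrier at the geometry's own level? What does the dispersion term contribute to it? What comes out at the remaining level with its other basis set?

A word on conventions comes before any energy: barriers are counted from the minimum at the reactant end of the path; unless something else is named they are given in electronic energy, in the gas phase, at B3LYP-D3(BJ)/def2-SVP. For the geometry's own level the calculation finds a barrier of 85.1 kcal/mol in electronic energy above the minimum at the reactant end of the path at B3LYP-D3(BJ)/def2-SVP in the gas phase. The products' side of the path lies at a reaction energy of 31.4 kcal/mol in electronic energy between the minima at the two ends of the path at B3LYP-D3(BJ)/def2-SVP in the gas phase.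

Next is the same level with the dispersion term left out. The single points yield a barrier of 84.7 kcal/mol in electronic energy above the minimum at the reactant end of the path at B3LYP/def2-SVP//B3LYP-D3(BJ)/def2-SVP in the gas phase, along with a reaction energy of 27.4 kcal/mol in electronic energy between the minima at the two ends of the path at B3LYP/def2-SVP//B3LYP-D3(BJ)/def2-SVP in the gas phase. As for the term itself, at B3LYP-D3(BJ)/def2-SVP, in electronic energy, the D3(BJ) dispersion term moves the barrier, counted from the minimum at the reactant end of the path, by 0.4 kcal/mol, which counts as about the same.

The remaining level comes with a barrier of 93.3 kcal/mol in electronic energy above the minimum at the reactant end of the path at M06-2X/def2-TZVP//B3LYP-D3(BJ)/def2-SVP in the gas phase. Its value for the whole step is a reaction energy of 31.9 kcal/mol in electronic energy between the minima at the two ends of the path at M06-2X/def2-TZVP//B3LYP-D3(BJ)/def2-SVP in the gas phase. For the barrier, set against B3LYP-D3(BJ)/def2-SVP, M06-2X/def2-TZVP//B3LYP-D3(BJ)/def2-SVP raises the barrier, counted from the minimum at the reactant end of the path, by 8.2 kcal/mol, both in electronic energy in the gas phase.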